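Groups first. In the nitrone `C1CC1[N+:1](=[CH2:5])[O-:9]`, N1 carries a cyclopropyl group and the formal positive charge, O9 carries the formal negative charge, and C5 is a methylene end. In the imine `C[N:6]=[CH2:8]`, N6 carries a methyl group and C8 is a methylene end too. The product side is `C[N:6]1[O:9][N:1](C2CC2)[CH2:5][CH2:8]1`.

As drawn, from left to right, this step is a 1,3-dipolar cycloaddition of a nitrone to an imine. This way round is one of two ways in which these two partners could add; calculation alone does not settle which way such partners take in an experiment.

The product is one neutral molecule, a saturated five-membered ring in which O9 stands between N1 and N6, with C5 and C8 as its two ring carbons. Two bonds form: C5-C8 joins the two methylene ends, and O9-N6 ties the nitrone oxygen to the imine nitrogen. C5-N1 drops to a single bond, and C8-N6 drops to a single bond. The formal charges on N1 and O9 are gone on the product side.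

By reaction energy is meant the difference between the separate, relaxed molecules of the two sides; the two levels differ in how the energy is computed, not in the structures: the geometries are those of B3LYP-D3(BJ)/def2-SVP; the comparison is of electronic energies in the gas phase. This step's reaction energy is 6.9 kcal/mol at B3LYP/def2-SVP and 1.4 kcal/mol at B3LYP-D3(BJ)/def2-SVP: the reaction energy shifts by -5.5 kcal/mol. Over 73 counted steps of this class, the shift has its median at -7.5 kcal/mol; -8.5 kcal/mol to -6.2 kcal/mol holds eight of ten; not among those counted, this step lies over that span. Given a further step of the class, the class's rule gives that step's reaction energy at B3LYP-D3(BJ)/def2-SVP as the one at B3LYP/def2-SVP less 7.5 kcal/mol, with a margin of 1.3 kcal/mol, that span's farthest reach from its median; the margin tells how well the one level can stand in for the other in this class, not how accurate either is. Applied to this step, the rule turns 6.9 kcal/mol into -0.6 kcal/mol (less 7.5 kcal/mol); at B3LYP-D3(BJ)/def2-SVP the calculation gives 1.4 kcal/mol; the difference, 2.0 kcal/mol, is outside the margin.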